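`CC(C)[C:3]1=[C:5](C(F)(F)F)[CH2:7][N:6]=[N:1][CH2:8]1>>CC(C)[C:3]([C:5](C(F)(F)F)=[CH2:7])=[CH2:8].[N:6]#[N:1]`

`C[Si](C)(C)C[C:3]1=[C:5](C(F)(F)F)[CH2:7][N:6]=[N:1][CH2:8]1>>C[Si](C)(C)C[C:3]([C:5](C(F)(F)F)=[CH2:7])=[CH2:8].[N:6]#[N:1]`

The two reactions drawn here belong to one class: read from left to right, each is a retro-Diels-Alder loss of dinitrogen from a 3,6-dihydropyridazine to a diene.

Common to the isopropyl member and the (trimethylsilyl)methyl member is a six-membered ring of four carbon atoms and two nitrogen atoms. Going round it, C3 is double-bonded to C5, C5 is joined to the methylene carbon C7, C7 to N6, N6 by a double bond to N1, N1 to the methylene carbon C8, and C8 back to C3. C5 carries a trifluoromethyl group in both reactants. Two bonds break, C7-N6 and C8-N1, and these are the two links that tie the nitrogen pair to the carbon framework. N1-N6 rises to a triple bond. C7-C5 rises to a double bond, C3-C8 rises to a double bond, and C5-C3 drops to a single bond. The one group that is changed stands on C3. In the isopropyl member, C3 carries a carbon bearing two methyl groups; in the (trimethylsilyl)methyl member, it carries a methylene carbon bonded to a silicon atom with three methyl groups. C3 is an end of neither breaking bond: it is directly bonded to C8, an end of C8-N1, and is separated from C7 by C5. Each reaction gives two products: dinitrogen, from N6 and N1, and an open-chain diene with the carbon sequence C7, C5, C3, C8, the trifluoromethyl group on C5 and the changed group on C3.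

Gaps of 1.0 kcal/mol or less are left uncalled; electronic energy and the level B3LYP-D3(BJ)/def2-SVP apply to every barrier here; both members' barriers are counted from the reactant at its lowest located minimum; each structure is the one optimised in the gas phase, with the solvent model added by a single-point calculation. The barriers in the gas phase are 10.7 kcal/mol for the isopropyl member and 13.3 kcal/mol for the (trimethylsilyl)methyl member; the isopropyl member's is the lower by 2.6 kcal/mol. In a conductor-like polarizable continuum model of acetonitrile the calculation gives 12.9 kcal/mol for the isopropyl member and 15.2 kcal/mol for the (trimethylsilyl)methyl member; between the two lies a gap of 2.3 kcal/mol, the isopropyl member being the lower. From the gas phase to the conductor-like model of acetonitrile the isopropyl member's barrier moves by +2.2 kcal/mol and the (trimethylsilyl)methyl member's by +1.9 kcal/mol; taken as the (trimethylsilyl)methyl member's barrier less the isopropyl member's, the gap is +2.6 kcal/mol in the gas phase and +2.3 kcal/mol in the conductor-like model of acetonitrile, a move of 0.3 kcal/mol. Taking the counted pairs of the class together, 315 pairs of 253 reactions, the sizes of the moves have these medians: 1.9 kcal/mol for a barrier, 0.4 kcal/mol for a gap; for eight of ten gaps the move is 0.8 kcal/mol or less; where the gap is called in the gas phase, in 144 pairs, the order holds in the conductor-like model of acetonitrile in 124, turns in 1 and is too close to call in 19; this pair is among those counted. When a further pair of the class is taken up, take the gap in the gas phase as the estimate of the gap in the conductor-like model of acetonitrile, usually to within 0.8 kcal/mol; the barriers themselves move at least twice as far: 1.9 kcal/mol in the median against 0.4 kcal/mol; none of these numbers says how accurate the continuum model is. Here the gap moves by 0.3 kcal/mol, which is within the allowance of 0.8 kcal/mol; and the order stands: the lower barrier is the isopropyl member's in the gas phase and in the conductor-like model of acetonitrile.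

How often such an estimate holds was counted on some computed cases of the class; for further cases it may hold less often.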